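What can be read off the drawing before any number is asked for? The reactant `C[N:7](N)[C:4](C)(C)[NH:3][CH3:2]` has one central carbon, C4, which carries two methyl groups and two nitrogen atoms. One of them, N3, bears a hydrogen and the methyl carbon C2. The other, N7, bears a methyl group and an amino group. The products are `C[C:4](C)=[NH:3]` and `C[N:7](N)[CH3:2]`.

Which bonds have to change? C2-N7 forms. C2-N3 breaks, and N7-C4 breaks. In the drawn product C4-N3 rises to a double bond. The four reacting atoms C2, N3, C4 and N7 make a ring of four atoms at the transition state, and the group handed from one nitrogen to the other is a methyl group, not a hydrogen.

What would one make of this without a computer? The forecaster reasoned that an alkyl group moves through a four-membered array only reluctantly, so it expected a high barrier. It pictured the migrating carbon as partly bonded to both nitrogens, with poor overlap expected in so tight a ring. The forecaster thought that the lone pair on N3 would push toward C4 and expel N7 as a leaving group. The forecaster argued that this help should make N7-C4 the more advanced of the two breaking bonds. It therefore expected N7-C4 to be strongly stretched, and it expected C2 to sit at a somewhat smaller distance from N3.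

What must be known to test this? To begin, the distances in the four-membered ring. The calculation gives C2-N7 at 2.07 Å and C2-N3 at 2.25 Å and N7-C4 at 1.58 Å at the transition state. On the methyl carbon and the nitrogen it leaves: the forecast of 2.10 Å for C2-N3 came out 0.15 Å too short, which counts as a hit. On the bond to the central carbon: the forecast of 2.20 Å for N7-C4 came out 0.62 Å too long.

Distances alone say nothing about shares of change, and for that a definition is needed: by bond order is meant the Wiberg bond order in the IAO basis, by charge the IAO charge, at B3LYP-D3(BJ)/def2-SVP on the data set's geometries. How far has each breaking bond come? The calculation finds that C2-N3 has made 56% of its change in bond order at the transition state, and N7-C4 has made 15% of its change in bond order. On these two bonds: the blind forecast that N7-C4 would be further along than C2-N3 at the transition state does not hold: C2-N3 is further along than N7-C4 at the transition state. What of the new bond? Here C2-N7 has made 43% of its change in bond order at the transition state. Does the imine bond show at the saddle point? The calculation gives C4-N3 with a bond order of 1.15. Where does the negative charge sit in the ring? The calculation puts a charge of -0.62 e on N3 and a charge of 0.25 e on C4. And which side does the saddle point look like? By the calculation, on average the three forming and breaking bonds stand at 38% of their change in bond order, and the saddle point is early.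

Only now the energies, and what they mean has to be fixed beforehand: unless something else is named, an energy here is an electronic energy at B3LYP-D3/TZVP in the gas phase, and a barrier is counted from the reactant as the data set optimised it on its own. Bond orders and charges are ours, at B3LYP-D3(BJ)/def2-SVP on the geometries of the RGD1 data set; the energies are that set's own, at B3LYP-D3/TZVP; the set assigned the saddle point to this reaction with a trained classifier, and it reports no path followed from it at a DFT level. How high is the climb? The calculation gives an 81.0 kcal/mol barrier in electronic energy at B3LYP-D3/TZVP in the gas phase (above the reactant as the data set optimised it on its own). On the barrier: the blind forecast of 52.0 kcal/mol for the barrier in electronic energy at B3LYP-D3/TZVP in the gas phase (above the reactant as the data set optimised it on its own) came out 29.0 kcal/mol too low. How do the two sides compare? The calculation gives an 8.2 kcal/mol reaction energy in electronic energy at B3LYP-D3/TZVP in the gas phase (between the molecules of the two sides, each as the data set optimised it on its own). And the way back? For that direction the calculation gives a 72.8 kcal/mol reverse barrier in electronic energy at B3LYP-D3/TZVP in the gas phase (above the separate products, each as the data set optimised it on its own).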